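Which bonds change in the reaction `CO[B:4](OC)[C@H:8]1[CH:9]=[CH:6][CH:5]=[C:7]1C1OCCO1>>CO[B:4](OC)[C@@H:9]1[CH:8]=[C:7](C2OCCO2)[CH:5]=[CH:6]1`, and how high is the barrier of this step? The bond to be made is B4-C9 and the bond to be broken is B4-C8. As drawn, from left to right, this step is a [1,5]-sigmatropic shift of a boryl group around a cyclopentadiene ring. The reactant is a cyclopentadiene whose five-membered carbon ring runs from C8 through C9, C6, C5 and C7 and closes back on C8. C8 is the saturated ring carbon: it bears one hydrogen and the boron atom B4, and B4 carries two methoxy groups through their oxygen atoms. The two ring double bonds are C9-C6 and C5-C7. C9, C6 and C5 each bear one hydrogen. C7 bears no hydrogen; its substituent is a dioxolane, a saturated five-membered ring with two oxygen atoms, joined to C7 through the carbon between those oxygens. C8 and C9 are neighbours in the ring, and B4 passes from the one to the other. With B4-C9 in place, C9 is the saturated ring carbon, bearing B4 and one hydrogen. C9-C6 drops to a single bond and C5-C7 drops to a single bond. C8-C7 rises to a double bond and C6-C5 rises to a double bond. In the product, C8 stands between the boron-bearing C9 and the dioxolane-bearing C7. The geometries come from B3LYP-D3(BJ)/def2-SVP; the barriers, electronic energies in the gas phase, count from the reactant at its lowest located minimum. The barrier of this step: 18.6 kcal/mol at B3LYP-D3(BJ)/def2-SVP; 18.9 kcal/mol at B3LYP-D3(BJ)/def2-TZVP; the move, +0.3 kcal/mol. That move has a median of +0.7 kcal/mol in its class (61 steps computed alike) and runs from +0.3 kcal/mol to +1.1 kcal/mol in eight of ten: this step lies at the lower edge of that span. For a next step of this class computed alike: add the class's median to the barrier at B3LYP-D3(BJ)/def2-SVP and allow for 0.4 kcal/mol: in eight of ten or more of these steps the sum lay that near the barrier at B3LYP-D3(BJ)/def2-TZVP. This step's own barriers, 18.6 kcal/mol at B3LYP-D3(BJ)/def2-SVP and 18.9 kcal/mol at B3LYP-D3(BJ)/def2-TZVP, differ by 0.3 kcal/mol; the class's median added gives a sum of 19.3 kcal/mol, 0.4 kcal/mol away: within the allowance; here the barrier at B3LYP-D3(BJ)/def2-SVP taken as it is lies nearer than the sum. This step belongs to the 61 steps counted.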